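Note to self: start with what sits on the reacting atoms in `C[N-:1][N+:5]#[C:4]C(F)(F)F.CC[C:7]#[C:6]C>>CC[c:7]1[c:4](C(F)(F)F)[n:5][n:1](C)[c:6]1C`. N1 carries a methyl group and the formal negative charge. N5 carries no group at all: it holds the formal positive charge and is bonded to N1 on one side and to C4 on the other, through a triple bond. C4 carries the trifluoromethyl group. On the alkyne, C7 carries an ethyl group and C6 a methyl group, and neither alkyne carbon has a hydrogen. The step drawn here, read from left to right, is a 1,3-dipolar cycloaddition of a nitrile imine to an alkyne.

The nitrile imine supplies the chain of three atoms N1, N5 and C4, with a group on each end and none in the middle. The alkyne supplies the two atoms C7 and C6. Two bonds form: C4-C7 and N1-C6. Read the pairing off the labels: the carbon with the trifluoromethyl group joins the carbon with the ethyl group, and the nitrogen with the methyl group joins the carbon with the methyl group. At the saddle point the reacting atoms form a ring of five atoms: N1, N5, C4, C7 and C6. The triple bond C4-N5 of the nitrile imine and the triple bond C7-C6 of the alkyne are both ring bonds in the product, no longer triple. The product is a neutral pyrazole: N1 now bears its methyl group and a bond to C6, and C4 bears its trifluoromethyl group and a bond to C7.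

Both barriers are electronic energies in the gas phase, counted from the separated molecules, on geometries from B3LYP-D3(BJ)/def2-SVP. This step's barrier is 12.0 kcal/mol at M06-2X/def2-TZVP and 10.0 kcal/mol at ωB97M-V/def2-TZVP: it moves by -2.0 kcal/mol. The 103 steps of its class computed alike show -1.5 kcal/mol in the median for that change, eight of ten between -2.1 kcal/mol and -1.1 kcal/mol: this step lies inside that span. For a next step of this class computed alike: add the class's median to the barrier at M06-2X/def2-TZVP and allow for 0.6 kcal/mol: in eight of ten or more of these steps the sum lay that near the barrier at ωB97M-V/def2-TZVP. This step's own sum, 10.5 kcal/mol, misses its barrier at ωB97M-V/def2-TZVP by 0.5 kcal/mol: within the allowance; with nothing added the two barriers lie 2.0 kcal/mol apart; this step is itself among the 103 steps counted.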